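`C[B:5](C)[O:9][C:3](c1cc(F)cc(F)c1)=[CH2:7].[CH2:6]=[O:2]`

Two bonds have to be made, C7-C6 and B5-O2, and one has to be broken, O9-B5, in this reaction as drawn: `C[B:5](C)[O:9][C:3](c1cc(F)cc(F)c1)=[CH2:7].[CH2:6]=[O:2]>>C[B:5](C)[O:2][CH2:6][CH2:7][C:3](c1cc(F)cc(F)c1)=[O:9]`.

As drawn, from left to right, this step is an aldol addition of a boron enolate to an aldehyde over a ring of six in which boron passes from the enolate's oxygen to the aldehyde's.

The left side holds two separate molecules. One is the boron enolate: B5 carries two methyl groups and is joined through O9 to C3, and C3 is double-bonded to C7, a methylene end. C3 also bears a phenyl ring with a fluorine on each of its two meta positions. The other molecule is formaldehyde, with C6 double-bonded to O2. C6 and C7 each carry two hydrogens, and neither bears any other group.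

The right side holds one molecule, a ketone with C3 as its carbonyl carbon and O9 as its carbonyl oxygen. Its open two-carbon chain, made up of C7 and then C6, ends at O2, where the dimethylboron group is attached.

C7-C6 forms and joins the methylene end of the enolate to the carbon of formaldehyde. B5-O2 forms and gives the dimethylboron group its new place on the oxygen that came in with formaldehyde. O9-B5 breaks. C3-O9 rises to a double bond, C7-C3 drops to a single bond, and O2-C6 drops to a single bond.

For both reaction energies the reactant side's energy is taken off the product side's: a difference between the separate, relaxed molecules of the two sides; the class is one in which two molecules become one; the geometries, the harmonic frequencies and the energies all come from one level, B3LYP-D3(BJ)/def2-SVP in the gas phase; for the free energies every species is an ideal gas at 1 atm and 298.15 K; the entropy term is minus the temperature times the change of entropy, product side less reactant side, a plus sign for entropy lost. This step's reaction energy is -36.5 kcal/mol in electronic energy and -20.8 kcal/mol in free energy: a correction of +15.7 kcal/mol. The entropy term alone comes to +11.7 kcal/mol: the product is one molecule where two moved and turned freely, and that motion is now vibration; beside the entropy term stands +4.0 kcal/mol of zero-point energy and thermal enthalpy. Whatever the class, over 30,148 computed steps in which two molecules become one, the largest with 28 non-hydrogen atoms, the corrections centre on a median of +18.1 kcal/mol, with four in five between +16.0 kcal/mol and +19.8 kcal/mol; so the rule by the count of molecules reads, for a step of no known class: its electronic reaction energy plus 18.1 kcal/mol, with 2.1 kcal/mol as the margin. That count is mostly of cycloadditions, though, and a whole class of any kind can lie outside its margin, often at about 15 kcal/mol. +16.3 kcal/mol is the median correction of 70 counted steps of this one class; four in five of them lie from +15.0 kcal/mol to +16.9 kcal/mol; this step lies inside that range. Knowing the class sharpens the estimate: add 16.3 kcal/mol to the electronic reaction energy of a further step to reach the one in free energy, margin 1.3 kcal/mol, and at least four in five of the counted corrections lie that near the median; what the margin covers is the correction's spread, not the error of a reaction energy. For this step the estimate by the count of molecules is -18.4 kcal/mol, the computed value -20.8 kcal/mol: 2.4 kcal/mol away, outside the count's margin of 2.1 kcal/mol. By the class's median, -36.5 kcal/mol plus 16.3 kcal/mol, the estimate for this step is -20.2 kcal/mol: a gap of 0.6 kcal/mol to the computed -20.8 kcal/mol, inside the class's margin of 1.3 kcal/mol; here the class's rule comes nearer.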